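I start with the bonds to make and break in `C[C:4](=[CH2:7])[N-:6][N+:2]#[C:3]c1ccco1>>C[C:4]1=[N:6][N:2]=[C:3](c2ccco2)[CH2:7]1`. C3-C7 has to form. Nothing is drawn as breaking. C3 carries the furan ring and C7 is the methylene end of the vinyl group, so the chain closes on itself. I read round it: C3, C7, C4, N6, N2, a ring of five atoms as drawn. N6-C4 rises to a double bond. C4-C7 drops to a single bond. C3-N2 is drawn triple on the left and double on the right. The negative charge on N6 and the positive charge on N2 are gone from the right-hand side. The step drawn here, read from left to right, is a 1,5-electrocyclisation of an N-vinyl nitrile imine.

I commit to one set of structures. The saddle point and the minima on both sides were optimised at B3LYP-D3(BJ)/def2-SVP, and each further level is a single point on those geometries. Two questions stand open. How high is the barrier at each level? How far does each number sit from the one at the geometry's own level? The setting, unless another is named: electronic energy, B3LYP-D3(BJ)/def2-SVP, the gas phase; a barrier is measured from the reactant at its lowest located minimum.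

I begin at home, where the ring closure has a 16.0 kcal/mol barrier at B3LYP-D3(BJ)/def2-SVP in the gas phase, in electronic energy, above the reactant at its lowest located minimum. On to the single points: the step carries a 17.5 kcal/mol barrier at B3LYP/def2-SVP//B3LYP-D3(BJ)/def2-SVP in the gas phase, in electronic energy, above the reactant at its lowest located minimum. I write down a 15.2 kcal/mol barrier at M06-2X/6-31G(d)//B3LYP-D3(BJ)/def2-SVP in the gas phase, in electronic energy, above the reactant at its lowest located minimum. The same name with the other basis set brings a 16.6 kcal/mol barrier at M06-2X/def2-TZVP//B3LYP-D3(BJ)/def2-SVP in the gas phase, in electronic energy, above the reactant at its lowest located minimum. The next entry on my list is a 14.1 kcal/mol barrier at PBE0-D3(BJ)/def2-TZVP//B3LYP-D3(BJ)/def2-SVP in the gas phase, in electronic energy, above the reactant at its lowest located minimum. My list closes with a 14.0 kcal/mol barrier at ωB97X-D/6-311+G(d,p)//B3LYP-D3(BJ)/def2-SVP in the gas phase, in electronic energy, above the reactant at its lowest located minimum.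

Now the other end of the path, the ring as drawn. At home the step has a -41.5 kcal/mol reaction energy at B3LYP-D3(BJ)/def2-SVP in the gas phase, in electronic energy, between the reactant and the product, each at its lowest located minimum. The first single point brings a -40.1 kcal/mol reaction energy at B3LYP/def2-SVP//B3LYP-D3(BJ)/def2-SVP in the gas phase, in electronic energy, between the reactant and the product, each at its lowest located minimum. I note a -51.3 kcal/mol reaction energy at M06-2X/6-31G(d)//B3LYP-D3(BJ)/def2-SVP in the gas phase, in electronic energy, between the reactant and the product, each at its lowest located minimum. Beside it goes a -47.5 kcal/mol reaction energy at M06-2X/def2-TZVP//B3LYP-D3(BJ)/def2-SVP in the gas phase, in electronic energy, between the reactant and the product, each at its lowest located minimum. The calculation continues with a -47.7 kcal/mol reaction energy at PBE0-D3(BJ)/def2-TZVP//B3LYP-D3(BJ)/def2-SVP in the gas phase, in electronic energy, between the reactant and the product, each at its lowest located minimum. I close this column with a -50.5 kcal/mol reaction energy at ωB97X-D/6-311+G(d,p)//B3LYP-D3(BJ)/def2-SVP in the gas phase, in electronic energy, between the reactant and the product, each at its lowest located minimum.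

Now I set each barrier against the home value, in the same order. From B3LYP-D3(BJ)/def2-SVP to B3LYP/def2-SVP//B3LYP-D3(BJ)/def2-SVP the barrier, counted from the reactant at its lowest located minimum, rises by 1.5 kcal/mol; both barriers are in electronic energy in the gas phase. I go on down the list: from B3LYP-D3(BJ)/def2-SVP to M06-2X/6-31G(d)//B3LYP-D3(BJ)/def2-SVP the barrier, counted from the reactant at its lowest located minimum, moves by 0.8 kcal/mol, which counts as about the same; both barriers are in electronic energy in the gas phase. The next pair is this: from B3LYP-D3(BJ)/def2-SVP to M06-2X/def2-TZVP//B3LYP-D3(BJ)/def2-SVP the barrier, counted from the reactant at its lowest located minimum, moves by 0.6 kcal/mol, which counts as about the same; both barriers are in electronic energy in the gas phase. I keep going, and from B3LYP-D3(BJ)/def2-SVP to PBE0-D3(BJ)/def2-TZVP//B3LYP-D3(BJ)/def2-SVP the barrier, counted from the reactant at its lowest located minimum, falls by 1.9 kcal/mol; both barriers are in electronic energy in the gas phase. I finish the list: from B3LYP-D3(BJ)/def2-SVP to ωB97X-D/6-311+G(d,p)//B3LYP-D3(BJ)/def2-SVP the barrier, counted from the reactant at its lowest located minimum, falls by 2.0 kcal/mol; both barriers are in electronic energy in the gas phase.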